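Start with what the forecaster could see, and what not. It had the two drawn structures, the list of bonds that change, and the question asked of it; it had no number from any calculation. You have the same drawing in front of you: `CO[N@H+:3]1[C-:8]=[C:4]1NO` goes to `CO[NH:3][C:8]#[C:4]NO`. What does the reactant look like? It is a ring of three atoms, N3, C4 and C8. N3 carries a hydrogen, a methoxy group and a formal positive charge. C8 carries a formal negative charge and is drawn with a double bond to C4. C4 bears the hydroxylamino group. In the product the ring is gone, the chain is open, and no formal charge is left. N3-C4 breaks, and that is the only bond drawn as lost.

How did the reasoning run from there? The forecaster reasoned that the electron pair of the ring bond would stay with the nitrogen while the pair on the carbanion would build a further bond between the two carbons. It reasoned that opening the ring should cancel both formal charges and leave a strong multiple bond between the carbons. The forecaster concluded that the step should release a great deal of energy and should cost only a small climb. From that it expected an early transition state, since the breaking bond should need only a moderate stretch before the charges could begin to cancel.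

Now to the computed structures, and to geometry before energy. At the start of the path the optimised ring has N3-C4 measuring 1.39 Å at the reactant end of the path. How long is that bond at the top of the path? The saddle point, where the reacting atoms form a ring of three atoms, shows N3-C4 measuring 1.77 Å at the transition state. On this distance, the forecast of 1.85 Å for N3-C4 came out 0.08 Å too long, which counts as a hit.

A length alone does not tell you how much of the bond is left, and for that you need a convention: bond orders are Wiberg bond orders in the IAO basis and charges are IAO charges, at B3LYP-D3(BJ)/def2-SVP. With it, the saddle point has a bond order of 0.43 for N3-C4 at the transition state, alongside a bond order of 1.89 for C8-C4 and a bond order of 0.86 for N3-C8. How far along is the breaking bond? In the calculation, N3-C4 has covered 65% of the way to its product bond order. Where does that place the saddle point on the path? The blind forecast that the transition state would be early does not hold: the saddle point is late.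

What remains is the height of the climb, and before any energy you need to know how energies are counted: unless something else is named, an energy here is an electronic energy at ωB97M-V/def2-TZVP on geometries from B3LYP-D3(BJ)/def2-SVP in the gas phase, and a barrier is counted from the minimum at the reactant end of the path. For the whole step the calculation finds a reaction energy of -36.0 kcal/mol in electronic energy between the minima at the two ends of the path at ωB97M-V/def2-TZVP//B3LYP-D3(BJ)/def2-SVP in the gas phase. A second functional on the same geometries yields a barrier of 11.5 kcal/mol in electronic energy above the minimum at the reactant end of the path at M06-2X/def2-TZVP//B3LYP-D3(BJ)/def2-SVP in the gas phase. The reference calculation comes to a barrier of 10.0 kcal/mol in electronic energy above the minimum at the reactant end of the path at ωB97M-V/def2-TZVP//B3LYP-D3(BJ)/def2-SVP in the gas phase. For the climb, the blind forecast of 8.0 kcal/mol for the barrier in electronic energy above the minimum at the reactant end of the path at ωB97M-V/def2-TZVP//B3LYP-D3(BJ)/def2-SVP in the gas phase came out 2.0 kcal/mol too low, which counts as a hit.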